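`[H]/N=[C:4](/N)[O:1]/[C:9](N)=[CH:3]\N`

Notes to self on this rearrangement. The ring where everything happens has four atoms: O1, C9, C3 and C4, and it is the ring of the reacting atoms at the saddle point. Writing out the whole step with labels so I can find the atoms again: `[H]/N=[C:4](/N)[O:1]/[C:9](N)=[CH:3]\N>>[H]/N=[C:4](/N)[C@@H:3](N)[C:9](N)=[O:1]`.

Reading the reactant `[H]/N=[C:4](/N)[O:1]/[C:9](N)=[CH:3]\N`: O1 is the bridge. On one side it holds C4, the carbon that also carries an imine nitrogen and an amino group. On the other side it holds C9, which carries an amino group and is double-bonded to C3. C3 has one hydrogen and one amino group.

Reading the product `[H]/N=[C:4](/N)[C@@H:3](N)[C:9](N)=[O:1]`: C4 now hangs on C3, and O1 is the oxygen of an amide carbonyl on C9. So the amidine carbon has migrated from oxygen to carbon across the C9 unit. Bond by bond: C4-C3 forms. C4-O1 breaks. C9-O1 rises to a double bond. C9-C3 drops to a single bond. C3 becomes a stereocentre with four different neighbours. Nothing else in the skeleton changes; the imine and all amino groups stay where they are.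

The geometries, meaning the saddle point and the minima on either side of it, were optimised at B3LYP-D3(BJ)/def2-SVP in the gas phase. The other levels are single points on those geometries.

Questions to keep open while reading on. How high is the climb for a migration through this four-atom ring? How much does the number move when the level changes? Which way does each change of level push it?

Convention before any energy: unless something else is named, an energy here is an electronic energy at B3LYP-D3(BJ)/def2-SVP in the gas phase, and a barrier is counted from the minimum at the reactant end of the path.

Barriers, going through the levels in turn. From the calculation, on the geometries optimised at B3LYP-D3(BJ)/def2-SVP, the saddle point's and those of the minima on both sides, the barrier in electronic energy above the minimum at the reactant end of the path in the gas phase comes to 49.9 kcal/mol at B3LYP-D3(BJ)/def2-SVP, 51.8 kcal/mol at B3LYP/def2-SVP, 55.6 kcal/mol at M06-2X/def2-TZVP and 54.6 kcal/mol at ωB97M-V/def2-TZVP.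

Reaction energies get their own paragraph. At the geometry's own level the calculation gives a -26.3 kcal/mol reaction energy in electronic energy between the minima at the two ends of the path at B3LYP-D3(BJ)/def2-SVP in the gas phase. Leaving out the dispersion term, it gives a -24.9 kcal/mol reaction energy in electronic energy between the minima at the two ends of the path at B3LYP/def2-SVP//B3LYP-D3(BJ)/def2-SVP in the gas phase. The next level gives a -24.5 kcal/mol reaction energy in electronic energy between the minima at the two ends of the path at M06-2X/def2-TZVP//B3LYP-D3(BJ)/def2-SVP in the gas phase. The remaining one gives a -27.1 kcal/mol reaction energy in electronic energy between the minima at the two ends of the path at ωB97M-V/def2-TZVP//B3LYP-D3(BJ)/def2-SVP in the gas phase.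

Now the shifts in the barrier, same order of levels. For the dispersion term, the calculation says that at B3LYP-D3(BJ)/def2-SVP, in electronic energy, the D3(BJ) dispersion term lowers the barrier, counted from the minimum at the reactant end of the path, by 1.9 kcal/mol. For the next level, set against B3LYP-D3(BJ)/def2-SVP, M06-2X/def2-TZVP//B3LYP-D3(BJ)/def2-SVP raises the barrier, counted from the minimum at the reactant end of the path, by 5.8 kcal/mol, both in electronic energy in the gas phase. For the remaining level, set against B3LYP-D3(BJ)/def2-SVP, ωB97M-V/def2-TZVP//B3LYP-D3(BJ)/def2-SVP raises the barrier, counted from the minimum at the reactant end of the path, by 4.7 kcal/mol, both in electronic energy in the gas phase.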